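`COC(=O)[C:5]1=[C:1](c2ccccc2F)[N:6](C)[C:8](=[O:9])[C:2]1=[O:7]>>COC(=O)[C:5](/[C:1](c1ccccc1F)=[N:6]/C)=[C:2]=[O:7].[C-:8]#[O+:9]`

`COC(=O)[C:5]1=[C:1](Br)[N:6](C)[C:8](=[O:9])[C:2]1=[O:7]>>COC(=O)[C:5](/[C:1](Br)=[N:6]/C)=[C:2]=[O:7].[C-:8]#[O+:9]`

Read from left to right, both reactions drawn here are of one class: each is a loss of carbon monoxide from a pyrrole-2,3-dione to an imidoylketene.

Single change between the two drawings: the group on C1 is 2-fluorophenyl in the 2-fluorophenyl member and a bromine atom in the bromo member. Every other atom of the two reactants is the same. Each reactant is a five-membered ring of four carbons and one nitrogen. Going round it: C1, then N6 carrying a methyl group, C8 with its carbonyl oxygen O9, C2 with its carbonyl oxygen O7, and C5 carrying the methyl ester group, with a double bond between C5 and C1.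

Two bonds break, the same two in both members: N6-C8 and C8-C2. No new bond forms between separate atoms. The ring opens at N6, and C8 leaves with O9 as carbon monoxide, C8-O9 rising to a triple bond. What stays behind is the imidoylketene, an open chain that keeps the changed group on C1. N6-C1 rises to a double bond, giving the imine with its methyl group on N6. C5-C1 drops to a single bond. C2-C5 rises to a double bond, and C5, C2 and O7 make up the ketene unit, with the methyl ester group on C5.

Where the changed group sits: on C1, an atom on neither breaking bond. C1 is the shared atom of N6-C1 and C5-C1, and it is directly bonded to N6, one end of the breaking N6-C8. In the 2-fluorophenyl member the fluorine sits on the ring carbon next to the one bonded to C1.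

At 1.0 kcal/mol or less a gap counts as too close to call; the zero of both barriers is the reactant at its lowest located minimum; one set of geometries, from the gas phase, serves both media; all barriers here are electronic energies from one level, B3LYP-D3(BJ)/def2-SVP.

For the 2-fluorophenyl member the barrier in the gas phase is 45.4 kcal/mol, for the bromo member it is 41.0 kcal/mol: the two lie 4.4 kcal/mol apart, and the bromo member has the lower barrier.

In a conductor-like polarizable continuum model of toluene the calculation gives 48.7 kcal/mol for the 2-fluorophenyl member and 43.7 kcal/mol for the bromo member; between the two lies a gap of 5.0 kcal/mol, the bromo member being the lower.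

Going from the gas phase to the conductor-like model of toluene, the barrier of the 2-fluorophenyl member moves by +3.3 kcal/mol, that of the bromo member by +2.7 kcal/mol; the gap between the two, counted as the bromo member's barrier less the 2-fluorophenyl member's, changes from -4.4 kcal/mol to -5.0 kcal/mol, by 0.6 kcal/mol.

Across 218 counted pairs of 155 reactions in this class, a single barrier moves by a median of 2.7 kcal/mol, the gap of a pair by a median of 0.3 kcal/mol, signs left aside; eight of ten gaps stay within 0.8 kcal/mol; the order that is called in the gas phase, in 152 pairs, stands in the conductor-like model of toluene in 147, is turned round in none and is too close to call in 5; this pair is among those counted.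

Should a further pair of this class come up, the gap in the gas phase stands for the gap in the conductor-like model of toluene, give or take 0.8 kcal/mol in eight cases of ten; a barrier by itself moves by 2.7 kcal/mol in the median, at least twice as far as a gap (0.3 kcal/mol); the 0.8 kcal/mol comes from the spread of the gaps' moves and says nothing of the error of the continuum model.

This pair's own move of the gap, 0.6 kcal/mol, lies within the 0.8 kcal/mol that covers eight cases of ten; and the order stands: the lower barrier is the bromo member's in the gas phase and in the conductor-like model of toluene.

How often such an estimate holds was counted on some computed cases of the class; for further cases it may hold less often.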